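`C[C@:9]12C(CO)=[CH:4][C@H:6]([N:5]=[N:3]1)[N:7]=[N:8]2>>C[c:9]1c(CO)[cH:4][cH:6][n:5][n:3]1.[N:7]#[N:8]`

`CC1=[CH:4][C@@H:6]2[N:5]=[N:3][C@@:9]1(C)[N:8]=[N:7]2>>Cc1[c:9](C)[n:3][n:5][cH:6][cH:4]1.[N:7]#[N:8]`

As drawn, from left to right, either reaction is a retro-Diels-Alder loss of dinitrogen from the bicyclic adduct of an azine and an alkyne.

The hydroxymethyl member and the methyl member start from the same kind of cage, a bicycle with eight ring atoms. Its bridgehead carbons are C9 and C6. Three bridges of two atoms each join them: N3 and N5 linked by a double bond, N7 and N8 linked by a double bond, and a carbon-carbon double bond that ends in C4. C9 carries a methyl group and C6 carries a hydrogen. C9 is bonded to N3, to N8 and to the unlabelled carbon of the alkene bridge; C6 is bonded to N5, to N7 and to C4. In both reactions the bonds that break are C9-N8 and N7-C6, and no bond forms between atoms that were apart. N7 and N8 leave as dinitrogen. C9, N3, N5, C6, C4 and the unlabelled carbon stay behind as the ring of the other product. That product is a six-membered ring with its two nitrogens adjacent. The one group that changes sits on the unlabelled carbon: hydroxymethyl in the hydroxymethyl member, methyl in the methyl member. This carbon stands next to C9, an atom that loses a bond.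

No lower barrier is named where the two lie within 1.0 kcal/mol; both levels use one set of geometries, optimised at B3LYP-D3(BJ)/def2-SVP; the two barriers have the same kind of zero: the reactant at its lowest located minimum; electronic energy and the gas phase apply to every barrier here.

At B3LYP/def2-SVP the barrier is 1.9 kcal/mol for the hydroxymethyl member and 1.0 kcal/mol for the methyl member, a gap of 0.9 kcal/mol: too close to call.

At B3LYP-D3(BJ)/def2-SVP, the hydroxymethyl member has a barrier of 2.2 kcal/mol and the methyl member one of 1.0 kcal/mol, a gap of 1.2 kcal/mol with the methyl member as the lower.

Going from B3LYP/def2-SVP to B3LYP-D3(BJ)/def2-SVP, the barrier of the hydroxymethyl member moves by +0.3 kcal/mol, that of the methyl member by 0.0 kcal/mol; taken as the methyl member's barrier less the hydroxymethyl member's, the gap is -0.9 kcal/mol at B3LYP/def2-SVP and -1.2 kcal/mol at B3LYP-D3(BJ)/def2-SVP, a move of 0.3 kcal/mol.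

Among 53 counted pairs that 42 reactions of the class form, 0.1 kcal/mol is the median size of a barrier's move and 0.1 kcal/mol that of a gap's; eight of ten gaps move by 0.1 kcal/mol or less; where the gap is called at B3LYP/def2-SVP, in 13 pairs, the order holds at B3LYP-D3(BJ)/def2-SVP in 8, turns in none and is too close to call in 5; the class's count takes in this pair too.

When a further pair of the class is taken up, the gap at B3LYP/def2-SVP carries over to B3LYP-D3(BJ)/def2-SVP as it is, within 0.1 kcal/mol in eight cases of ten; the barriers themselves move no further in this class: 0.1 kcal/mol in the median against 0.1 kcal/mol; these numbers leave aside how near either level comes to the truth.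

Worked on this pair: a move of 0.3 kcal/mol, beyond the allowance of 0.1 kcal/mol; the order of the two is too close to call at B3LYP/def2-SVP and called at B3LYP-D3(BJ)/def2-SVP, with the methyl member the lower.

How often such an estimate holds was counted on some computed cases of the class; for further cases it may hold less often.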